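At the reactant end of the path two molecules lie side by side, with no bond between them: the silyl azide `C[Si](C)(C)[N:4]=[N+:1]=[N-:5]` and propene `C[CH:3]=[CH2:7]`. In the azide, N4 carries the trimethylsilyl group, N1 is the middle nitrogen with the formal positive charge, and N5 is the terminal nitrogen with the formal negative charge. In propene, C3 bears the methyl group and C7 is the methylene end.

What has to change to reach `C[Si](C)(C)[N:4]1[N:1]=[N:5][C@@H:3](C)[CH2:7]1`? Two new bonds are needed. N4-C7 forms, and N5-C3 forms. The alkene bond C7-C3 drops to a single bond, and so does N4-N1. The product is a ring of five atoms, N4, N1, N5, C3 and C7, in which the silyl group stays on N4 and the methyl group stays on C3. In the whole reaction, `C[Si](C)(C)[N:4]=[N+:1]=[N-:5].C[CH:3]=[CH2:7]>>C[Si](C)(C)[N:4]1[N:1]=[N:5][C@@H:3](C)[CH2:7]1`, every atom that takes part belongs to that ring.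

This leaves several things open. How high is the barrier? Where on the path does the transition state lie? How many stages does the path have? How long are the two new bonds at given points along the way?

Two conventions are needed to follow the path. For the energies, unless something else is named, an energy here is an electronic energy at B3LYP-D3(BJ)/def2-SVP in the gas phase, and a barrier is counted from the complex of the two partners. For the bonds, charges are IAO charges and bond orders are Wiberg bond orders in the IAO basis.

The thing to look at near the start of the stretch is the pair of contacts from nitrogen to carbon, one at each end of the azide. In the calculation, 2% into the stretch of the path in which the bonds change, the electronic energy at B3LYP-D3(BJ)/def2-SVP in the gas phase stands at 11.5 kcal/mol above the complex of the two partners; N4-C7 is 2.50 Å long (bond order 0.06), N5-C3 is 2.60 Å long (0.05).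

How many stages lie ahead from here? According to the computed path, the path has a single stage.

Where does the top of the path lie? As the calculation locates it, the transition state comes at 46% of the stretch of the path in which the bonds change. As for its character, judged by how far the bond changes have come, the transition state is early.

What do the two contacts look like in the middle of the stretch? The same two distances and their bond orders are the quantities to read, along with the energy. At that place, 50% into the stretch of the path in which the bonds change, the electronic energy at B3LYP-D3(BJ)/def2-SVP in the gas phase stands at 22.8 kcal/mol above the complex of the two partners; N4-C7 is 2.07 Å long (bond order 0.42), N5-C3 is 2.07 Å long (0.43).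

How far along must one go for each new bond to be midway through its change? For the bond at the silylated nitrogen, N4-C7 reaches half of its change at 55% of the stretch of the path in which the bonds change. For the bond at the terminal nitrogen, N5-C3 reaches half of its change at 54% of that stretch.

There remains the height of the climb. The path itself has a barrier in electronic energy above the complex of the two partners at B3LYP-D3(BJ)/def2-SVP in the gas phase that comes to 23.0 kcal/mol. On the same geometries, the second level of theory yields a barrier in electronic energy above the complex of the two partners at ωB97M-V/def2-TZVP//B3LYP-D3(BJ)/def2-SVP in the gas phase that comes to 27.0 kcal/mol.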